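`C[C@@:8]1(c2ncco2)[CH:3]=[CH:9][CH2:1][S:4]1(=O)=O`

The reactant is a five-membered ring of four carbons and one sulfur. The sulfur, S4, carries two oxygens as a sulfone and is bonded to two carbons of different kinds. On one side stands C8, a quaternary carbon that bears a methyl group and an oxazole ring, attached through the ring carbon lying between its nitrogen and its oxygen. On the other side stands C1, a bare methylene. Between them, C3 and C9 are the two CH carbons of the ring double bond, with C3 bonded to C8 and C9 bonded to C1. C8 is drawn as a stereocentre. The step as drawn reads `C[C@@:8]1(c2ncco2)[CH:3]=[CH:9][CH2:1][S:4]1(=O)=O>>C/[C:8](c1ncco1)=[CH:3]/[CH:9]=[CH2:1].O=[S:4]=O`.

The step drawn here, read from left to right, is a cheletropic loss of sulfur dioxide from a 3-sulfolene to a diene.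

Read across the arrow, the drawing fixes what has to change. C8-S4 and C1-S4 both break, and S4 leaves with its two oxygens. C8-C3 rises to a double bond, C9-C1 rises to a double bond, and C3-C9 drops to a single bond. The four ring carbons remain joined in a chain, and C8 becomes a doubly bonded carbon that keeps its methyl group and its oxazole ring. Neither of these two groups has a bond among those that change.

From the structures alone, one would expect the ring to open in a single event, with one transition state and no intermediate on the way. The forecaster reasoned that the two bonds to sulfur would be unequal. The forecaster argued that C8-S4 should lengthen ahead of C1-S4, because radical or partial-charge character at C8 would spread into the oxazole ring and find support from the methyl group. C1-S4 was expected to catch up as the conjugation of the diene established itself. The forecaster assumed that unsubstituted sulfolenes would give a useful starting value for the barrier. The forecaster reasoned that the substituents at C8 should weaken the leading bond and stabilize the diene, so the barrier was expected to lie somewhat below that starting value. The forecaster concluded that the transition state should be central, because the electronic energy change would be close to neutral or mildly uphill.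

The path can now be followed from the reactant end. Energies are given in electronic energy at B3LYP-D3(BJ)/def2-SVP in the gas phase, unless something else is named, and a barrier is counted from the minimum at the reactant end of the path. By bond order is meant the Wiberg bond order in the IAO basis, by charge the IAO charge. Each point along the way is read for three things: where it lies, what its energy is, and what the two bonds to sulfur look like there.

The place to begin is the pair of carbon-sulfur bonds in the ring. 1% into the stretch of the path in which the bonds change, the electronic energy at B3LYP-D3(BJ)/def2-SVP in the gas phase stands at 3.1 kcal/mol above the minimum at the reactant end of the path; C8-S4 is 2.00 Å long (bond order 0.59), C1-S4 is 1.85 Å long (0.74).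

The next place to look is the top of the climb, with the same two bonds in view. Where does the transition state lie? The transition state lies at 53% of the stretch of the path in which the bonds change. 53% into the stretch of the path in which the bonds change, the electronic energy at B3LYP-D3(BJ)/def2-SVP in the gas phase stands at 17.5 kcal/mol above the minimum at the reactant end of the path; C8-S4 is 2.51 Å long (bond order 0.22), C1-S4 is 2.23 Å long (0.40). The blind forecast that the transition state would be central holds: judged by how far the bond changes have come, the transition state is central.

How high is that point? The climb comes out as a barrier of 17.5 kcal/mol in electronic energy above the minimum at the reactant end of the path at B3LYP-D3(BJ)/def2-SVP in the gas phase. Beside it stands a barrier of 32.7 kcal/mol in electronic energy above the minimum at the reactant end of the path at ωB97M-V/def2-TZVP//B3LYP-D3(BJ)/def2-SVP in the gas phase. Regarding the height, the blind forecast of 29.0 kcal/mol for the barrier in electronic energy above the minimum at the reactant end of the path at B3LYP-D3(BJ)/def2-SVP in the gas phase came out 11.5 kcal/mol too high.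

Do the two carbon-sulfur bonds change together or one after the other? C8-S4 is half changed at 40% of the stretch of the path in which the bonds change, and C1-S4 is half changed at 55% of that stretch. The blind forecast that C8-S4 would change before C1-S4 along the path has the numbers leaning in its favour: they put C8-S4 ahead, though not by enough on every measure for a firm call. Turning to the profile as a whole, the forecast that the path would run in one stage holds: the path runs in one stage.

Next to look at is the same pair of carbon-sulfur bonds on the product side of the transition state. 99% into the stretch of the path in which the bonds change, the electronic energy at B3LYP-D3(BJ)/def2-SVP in the gas phase stands at 7.1 kcal/mol above the minimum at the reactant end of the path; C8-S4 is 2.86 Å long (bond order 0.04), C1-S4 is 2.84 Å long (0.07).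

At 99% of that stretch the path is not yet at its end: the energy there lies 8.7 kcal/mol above the minimum at the product end of the path. The whole step has a reaction energy of -1.6 kcal/mol in electronic energy between the minima at the two ends of the path at B3LYP-D3(BJ)/def2-SVP in the gas phase. With the geometries unchanged, a better level, ωB97M-V/def2-TZVP, gives this step a reaction energy of +12.4 kcal/mol. In electronic energy the step is therefore uphill, not downhill.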